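On seeing `C[CH2:3]CC(O)(O)[C:4](N)=[O:1]` and `C[CH:3]1CC(O)(O)[C:4]1(N)[OH:1]`, the forecaster thought of a hydrogen and a carbon adding across the amide carbonyl group inside a cycle of only four reacting atoms. As drawn, C3-H3 breaks, O1-H3 forms and C3-C4 forms, so the chain closes to a ring, and the carbonyl oxygen ends as a hydroxyl group.

How costly should that be? The forecaster reasoned that the hydrogen would have to travel almost parallel to the new carbon-carbon bond, with poor overlap at both ends. It reasoned that the amide nitrogen would make C4 a weak partner for C3. The saturated neighbouring carbon with its two hydroxyl groups was thought to offer no help. From this the forecaster expected a barrier beyond what ordinary thermal chemistry can cross.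

Where should the saddle point lie? The forecaster reasoned that a carbonyl pi bond and a bond from carbon to hydrogen would be traded for a small ring and a hydroxyl group, so the product should lie above the reactant. The forecaster concluded that the transition state would be late. It expected C3-C4 to be largely closed there, and it expected C3-H3 to be stretched past the midpoint of the transfer.

Now the calculation, beginning with geometry. The new ring bond comes first: the optimised saddle point has a C3-C4 distance of 2.42 Å at the transition state, against a C3-C4 distance of 1.57 Å at the product end of the path. On this distance, the blind forecast of 2.05 Å for C3-C4 at the transition state is 0.37 Å shorter than the calculated value.

What of the bond that lets the hydrogen go? It starts from a C3-H3 distance of 1.10 Å at the reactant end of the path and reaches a C3-H3 distance of 1.79 Å at the transition state. The forecast of 1.42 Å for C3-H3 is 0.37 Å shorter than the calculated value. The hydrogen's new partner stands at an O1-H3 distance of 1.05 Å.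

Which motion carries the system over the top? The saddle point has a single imaginary frequency of 1155i cm-1, and C3-H3 makes up 74% of the stretching of the three forming and breaking bonds in the imaginary mode, while C3-C4 makes up 1% of the stretching of the three forming and breaking bonds in the imaginary mode.

How high is the climb? A word on conventions is needed here: barriers are counted from the minimum at the reactant end of the path; unless something else is named they are given in electronic energy, in the gas phase, at ωB97M-V/def2-TZVP//B3LYP-D3(BJ)/def2-SVP. The computed path has an 87.7 kcal/mol barrier in electronic energy above the minimum at the reactant end of the path at ωB97M-V/def2-TZVP//B3LYP-D3(BJ)/def2-SVP in the gas phase. As to the height, the blind forecast of 72.0 kcal/mol for the barrier in electronic energy above the minimum at the reactant end of the path at ωB97M-V/def2-TZVP//B3LYP-D3(BJ)/def2-SVP in the gas phase lies 15.7 kcal/mol under the calculated value.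

How far have the bonds come at the top? For what comes next, the charges are IAO charges and the bond orders are of Wiberg's kind, in the IAO basis, at B3LYP-D3(BJ)/def2-SVP. Bond by bond, C3-H3 has made 79% of its change in bond order at the transition state, O1-H3 has made 69% of its change in bond order, and C3-C4 has made 26% of its change in bond order. Over the set, on average the three forming and breaking bonds stand at 58% of their change in bond order. Regarding the place of the saddle point on the path, the blind forecast that the transition state would be late does not hold: this is a central transition state.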